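`CCC(=O)[C@H:7]([CH:9]=[CH2:2])[N+:3](C)(C)[O-:1]>>CCC(=O)/[CH:7]=[CH:9]\[CH2:2][O:1][N:3](C)C`

`CC(C)[C@@H:7]([CH:9]=[CH2:2])[N+:3](C)(C)[O-:1]>>CC(C)/[CH:7]=[CH:9]\[CH2:2][O:1][N:3](C)C`

As drawn, from left to right, either reaction is a [2,3]-Meisenheimer rearrangement of an allylic amine oxide.

One group tells these two substrates apart: the propanoyl member carries a propanoyl group on C7, a ketone carbonyl with an ethyl group on its carbonyl carbon, and the isopropyl member carries an isopropyl group at that same spot, a saturated carbon with two methyl groups. The rest of the two drawings is shared. Each molecule is a tertiary amine oxide: N3 bears a formal plus charge, two methyl groups, C7 and O1, and O1 bears a formal minus charge. C7 also holds one hydrogen and the vinyl unit, in which C9 is double-bonded to the terminal methylene carbon C2. In both reactions C2-O1 forms and C7-N3 breaks, while C9-C7 rises to a double bond and C2-C9 drops to a single bond. The varied group sits directly on C7, an atom that gives up its bond to nitrogen. Each product is an open chain: N3 keeps its two methyl groups and is bonded to O1, O1 to C2, and C2 to the alkene carbon C9, with the varied group on the alkene carbon C7. The propanoyl product is an enone.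

The energies at both levels rest on the geometries optimised at B3LYP-D3(BJ)/def2-SVP; electronic energy and the gas phase apply to every barrier here; for either member a barrier is the height above the reactant at its lowest located minimum; which barrier is the lower is said only for gaps over 1.0 kcal/mol.

At B3LYP-D3(BJ)/def2-SVP one finds a barrier of 10.8 kcal/mol for the propanoyl member and of 15.0 kcal/mol for the isopropyl member: the two lie 4.2 kcal/mol apart, and the propanoyl member has the lower barrier.

At B3LYP-D3(BJ)/def2-TZVP the barrier is 12.0 kcal/mol for the propanoyl member and 16.0 kcal/mol for the isopropyl member: the propanoyl member has the lower barrier, by 4.0 kcal/mol.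

Going from B3LYP-D3(BJ)/def2-SVP to B3LYP-D3(BJ)/def2-TZVP, the barrier of the propanoyl member moves by +1.2 kcal/mol, that of the isopropyl member by +1.0 kcal/mol; with its sign, as the isopropyl member's barrier less the propanoyl member's, the gap reads +4.2 kcal/mol and then +4.0 kcal/mol: a move of 0.2 kcal/mol.

Over 196 counted pairs, made of 103 reactions of this class, a single barrier moves by a median of 2.4 kcal/mol, the gap of a pair by a median of 0.5 kcal/mol, signs left aside; eight of ten gaps stay within 1.2 kcal/mol; taken over the 110 pairs whose gap is called at B3LYP-D3(BJ)/def2-SVP: the same order at B3LYP-D3(BJ)/def2-TZVP in 96, the other order in none, too close to call in 14; the class's count takes in this pair too.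

If a further pair of this class is in question, what the gap is at B3LYP-D3(BJ)/def2-SVP serves as the estimate at B3LYP-D3(BJ)/def2-TZVP, and eight of ten stay within 1.2 kcal/mol of that; against a gap's 0.5 kcal/mol, a barrier's own median move is 2.4 kcal/mol: twice as much or more; how true either level is lies outside these numbers.

For this pair the gap's move is 0.2 kcal/mol: within the 1.2 kcal/mol that covers eight cases of ten; the pair's order holds: the propanoyl member has the lower barrier at B3LYP-D3(BJ)/def2-SVP and at B3LYP-D3(BJ)/def2-TZVP.

How often such an estimate holds was counted on some computed cases of the class; for further cases it may hold less often.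

With the geometries unchanged, a better level, ωB97M-V/def2-TZVP, gives barriers of 18.5 kcal/mol for the propanoyl member and 25.3 kcal/mol for the isopropyl member.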